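The reaction on the page is `C1CCC(/[CH:9]=[S+:5]/[O-:2])C1.CC(=O)[C:1]#[CH:3]>>CC(=O)[C:1]1=[CH:3][C@@H:9](C2CCCC2)[S:5][O:2]1`. C9 carries a cyclopentyl ring and one hydrogen, and it is double-bonded to S5, which bears O2 with a formal negative charge. On the other partner, C1 is the alkyne carbon that holds the acetyl group, and C3 is the alkyne end with its hydrogen.

The step drawn here, read from left to right, is a 1,3-dipolar cycloaddition of a sulfine (a thiocarbonyl oxide) to an alkyne.

C9-C3 and O2-C1 are the two new bonds, and they close a ring of five atoms: C1, C3, C9, S5 and O2. C9-S5 drops to a single bond and C3-C1 drops to a double bond.

The forecaster reasoned that a sulfine is a reactive partner and that an acetyl alkyne is an activated one. It expected a good orbital match from that pairing. It also argued that bending a linear alkyne should cost more than distorting a comparable alkene. The forecaster judged that the good match should be set against that cost in placing the barrier. For the reaction energy, the forecaster reasoned that two new single bonds should replace two pi bonds. It expected the new carbon-carbon double bond to stay conjugated with the acetyl group. It also expected the weak sulfur-oxygen single bond in the ring and the lost charge separation of the sulfine to temper the gain. The forecaster concluded that the step should be clearly downhill.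

Now for the figures. Unless something else is named, an energy here is an electronic energy at ωB97M-V/def2-TZVP on geometries from B3LYP-D3(BJ)/def2-SVP in the gas phase, and a barrier is counted from the separated molecules.

The calculation gives this step a barrier in electronic energy above the separated molecules at ωB97M-V/def2-TZVP//B3LYP-D3(BJ)/def2-SVP in the gas phase that comes to 17.8 kcal/mol. Concerning the height of that saddle point, the blind forecast of 16.0 kcal/mol for the barrier in electronic energy above the separated molecules at ωB97M-V/def2-TZVP//B3LYP-D3(BJ)/def2-SVP in the gas phase lies 1.8 kcal/mol under the calculated value and counts as a hit.

A chemist running the reaction cares about more than the bare electronic figure, so we go up the ladder of energies. Next comes a barrier in electronic energy with zero-point energy above the separated molecules at ωB97M-V/def2-TZVP//B3LYP-D3(BJ)/def2-SVP in the gas phase that comes to 18.9 kcal/mol. Enthalpy then gives a barrier in enthalpy above the separated molecules at ωB97M-V/def2-TZVP//B3LYP-D3(BJ)/def2-SVP in the gas phase that comes to 18.3 kcal/mol. Free energy brings a barrier in free energy (harmonic, 1 atm) above the separated molecules at ωB97M-V/def2-TZVP//B3LYP-D3(BJ)/def2-SVP in the gas phase that comes to 32.3 kcal/mol. Treating the low modes differently gives a barrier in free energy (low modes after Grimme, 1 atm) above the separated molecules at ωB97M-V/def2-TZVP//B3LYP-D3(BJ)/def2-SVP in the gas phase that comes to 32.9 kcal/mol.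

The standard state fixes the concentration at which each dissolved molecule is counted, a molar concentration in place of a gas pressure. The molar standard state then gives a barrier in free energy (harmonic, 1 M) above the separated molecules at ωB97M-V/def2-TZVP//B3LYP-D3(BJ)/def2-SVP in the gas phase that comes to 30.4 kcal/mol. Its low-mode partner is a barrier in free energy (low modes after Grimme, 1 M) above the separated molecules at ωB97M-V/def2-TZVP//B3LYP-D3(BJ)/def2-SVP in the gas phase that comes to 31.0 kcal/mol.

So far every count began at the separated molecules. The count can also begin at a second point. From that start the calculation finds a barrier in electronic energy above the complex of the two partners at ωB97M-V/def2-TZVP//B3LYP-D3(BJ)/def2-SVP in the gas phase that comes to 24.3 kcal/mol. The same start also offers a barrier in free energy (low modes after Grimme, 1 M) above the complex of the two partners at ωB97M-V/def2-TZVP//B3LYP-D3(BJ)/def2-SVP in the gas phase that comes to 25.6 kcal/mol.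

The distance between the two starting points can be stated directly. Counted from the complex of the two partners the barrier in electronic energy at B3LYP-D3(BJ)/def2-SVP in the gas phase is 10.4 kcal/mol higher than counted from the separated molecules. Keep basis-set superposition in mind: with a double-zeta basis, partners that sit close use each other's basis functions, so the complex and the saddle point both come out a few kcal/mol too low relative to the separated molecules.

That leaves the place where the step leads. The step has a reaction energy of -57.1 kcal/mol in electronic energy between the separate, relaxed molecules of the two sides at ωB97M-V/def2-TZVP//B3LYP-D3(BJ)/def2-SVP in the gas phase. The blind forecast of -32.0 kcal/mol for the reaction energy in electronic energy between the separate, relaxed molecules of the two sides at ωB97M-V/def2-TZVP//B3LYP-D3(BJ)/def2-SVP in the gas phase lies 25.1 kcal/mol over the calculated value. The path ends with a reaction energy of -50.5 kcal/mol in electronic energy between the minima at the two ends of the path at ωB97M-V/def2-TZVP//B3LYP-D3(BJ)/def2-SVP in the gas phase. The geometry method gives a reaction energy of -60.4 kcal/mol in electronic energy between the minima at the two ends of the path at B3LYP-D3(BJ)/def2-SVP in the gas phase.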